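What happens, bond by bond, in the step `CC(=O)/[C:6](C)=[S+:5]/[O-:4].CC(=O)[C:9]#[CH:1]>>CC(=O)[C@@:6]1(C)[S:5][O:4][C:9](C(C)=O)=[CH:1]1`, and how high is its barrier?

C6-C1 and O4-C9 have to form, and no bond breaks outright. C6-S5 drops to a single bond, and C1-C9 goes from a triple to a double bond as drawn. The product `CC(=O)[C:9]1=[CH:1][C@@:6](C)(C(C)=O)[S:5][O:4]1` holds a five-membered ring with sulfur and oxygen side by side. As drawn, from left to right, this step is a 1,3-dipolar cycloaddition of a sulfine (a thiocarbonyl oxide) to an alkyne. This sulfine has two forms, and this step starts from the one with the larger group on carbon across from the oxygen; its barrier and reaction energy count from that form alone. Partner A is `CC(=O)/[C:6](C)=[S+:5]/[O-:4]`, which bears O4, S5 and C6, and partner B is `[CH:1]#[C:9]C(C)=O`, which bears C1 and C9.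

In partner A, S5 stands between C6 and O4, with a formal positive charge on S5 and a formal negative charge on O4. Both formal charges are gone in the product. C6 carries a methyl group and an acetyl group. In partner B, C9 carries an acetyl group and C1 carries a hydrogen. The new bonds therefore join C6 to the hydrogen-bearing alkyne carbon and O4 to the acetyl-bearing one.

This leaves several questions open. Do the two new bonds grow at one pace, or does one of them run ahead? Which frontier orbital pairing lies closer? What does it cost to bend each partner into shape, how high is the barrier, and where does the step end?

By bond order is meant the Wiberg bond order in the IAO basis, by charge the IAO charge, at B3LYP-D3(BJ)/def2-SVP. The optimised saddle point has C6-C1 at 2.08 Å and O4-C9 at 2.30 Å at the transition state, and the bond orders there are C6-C1 with a bond order of 0.41 and O4-C9 with a bond order of 0.24. In terms of progress, C6-C1 has covered 41% of the way to its product bond order, while O4-C9 has covered 23% of the way to its product bond order. Along the path O4-C9 lags behind C6-C1. The motion across the saddle point tells the same thing from another side: the structure has a single imaginary frequency of 422i cm-1, and C6-C1 makes up 72% of the stretching of the two forming bonds in the imaginary mode. Among the bonds already present, the structure shows C6-S5 with a bond order of 1.23 at the transition state, C1-C9 with a bond order of 2.42 and S5-O4 with a bond order of 1.19.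

Where does this point lie on the path? The saddle point is early, and on average the two forming bonds stand at 32% of their change in bond order at the transition state. The path has a single stage, with a synchronicity of 0.72 at the transition state.

Now the frontier orbitals of the separate partners. Here the gap from the HOMO of partner A to the LUMO of partner B at B3LYP-D3(BJ)/def2-SVP, 5.5 eV, is larger than the gap from the HOMO of partner B to the LUMO of partner A at B3LYP-D3(BJ)/def2-SVP, 4.3 eV.

The energies come next. Energies are given in electronic energy at ωB97M-V/def2-TZVP//B3LYP-D3(BJ)/def2-SVP in the gas phase and a barrier is counted from the separated molecules, unless something else is named. Bending the two partners into their saddle-point shapes has a price: the electronic distortion energy of partner B at B3LYP-D3(BJ)/def2-SVP in the gas phase, 9.3 kcal/mol, is smaller than that of partner A, 17.1 kcal/mol. Against that cost stands an electronic interaction energy of -15.6 kcal/mol between the two distorted partners at the transition state at B3LYP-D3(BJ)/def2-SVP in the gas phase.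

The climb comes out as a barrier that comes to 21.0 kcal/mol above the separated molecules, in electronic energy at ωB97M-V/def2-TZVP//B3LYP-D3(BJ)/def2-SVP in the gas phase. The step ends at a reaction energy that comes to -52.8 kcal/mol between the separate, relaxed molecules of the two sides, in electronic energy at ωB97M-V/def2-TZVP//B3LYP-D3(BJ)/def2-SVP in the gas phase.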